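Take nothing on trust, and begin with the bonds. In `C/[CH:9]=[N:4]\[C@@H:7](N)[N:5](C)C>>C[C@H:9](/[N:4]=[CH:7]/N)[N:5](C)C` one bond has to be made, N5-C9, and one has to be broken, C7-N5. The other two changes sit on N4: C9-N4 drops to a single bond, and C7-N4 rises to a double bond.

Read the drawing atom by atom. In the reactant, N4 is doubly bonded to C9 and singly bonded to C7. C9 carries a methyl group and a hydrogen. C7 carries a hydrogen, an amino group and N5, the nitrogen of the dimethylamino group. In the product the dimethylamino group stands on C9, and the amino group is still on C7. The stereocentre of the reactant is C7; the stereocentre of the product is C9. N4 stays bonded to both carbons on both sides of the arrow, so the dimethylamino group has moved from one carbon to the other across N4. The drawing leaves two things open: where the transition state lies, and in what sequence the two bonds change.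

Energies are given in electronic energy at B3LYP-D3(BJ)/def2-SVP in the gas phase, unless something else is named, and a barrier is counted from the minimum at the reactant end of the path. By bond order is meant the Wiberg bond order in the IAO basis.

Look at N5, the atom that both of those bonds share. What do N5-C9 and C7-N5 look like on the climb? At 23% of the stretch of the path in which the bonds change the electronic energy at B3LYP-D3(BJ)/def2-SVP in the gas phase is 42.4 kcal/mol above the minimum at the reactant end of the path, with N5-C9 at 2.07 Å (bond order 0.29), C7-N5 at 1.58 Å (0.85).

A sceptic wants the summit, with C9, N4, C7 and N5 joined in a ring of four atoms at the transition state. Where does it lie? The transition state lies at 40% of the stretch of the path in which the bonds change. The climb to that point comes out as a 47.6 kcal/mol barrier in electronic energy above the minimum at the reactant end of the path at B3LYP-D3(BJ)/def2-SVP in the gas phase. Beside it stands a 46.8 kcal/mol barrier in electronic energy above the minimum at the reactant end of the path at ωB97M-V/def2-TZVP//B3LYP-D3(BJ)/def2-SVP in the gas phase.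

Which of the two bonds has moved on at that saddle point, N5-C9 or C7-N5? At the transition state, N5-C9 is further along than C7-N5. Do the two change together, or one after the other? Along the path N5-C9 changes before C7-N5. N5-C9 reaches half of its change at 36% of the stretch of the path in which the bonds change, and C7-N5 reaches half of its change at 64% of that stretch.

And past the saddle point, what do N5-C9 and C7-N5 show? At 49% of the stretch of the path in which the bonds change the electronic energy at B3LYP-D3(BJ)/def2-SVP in the gas phase is 46.4 kcal/mol above the minimum at the reactant end of the path, with N5-C9 at 1.74 Å (bond order 0.71), C7-N5 at 1.67 Å (0.68). At 49% of that stretch the path is not yet at its end: the energy there lies 53.7 kcal/mol above the minimum at the product end of the path. For the whole step the calculation has a reaction energy in electronic energy between the minima at the two ends of the path at B3LYP-D3(BJ)/def2-SVP in the gas phase that comes to -7.3 kcal/mol.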